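How far apart do two kinds of calculation put the barrier of this ring-enlarging rearrangement, and what can I allow for on a next step of its kind?

Let us begin with the drawing: `C=[C:9]1C[N:4]1/[CH:8]=[N:2]/C>>C=[C:9]1C[N:4]=[CH:8][N:2]1C`. C9 carries a methylene group through an exocyclic double bond, and it shares a three-membered ring with N4 and a ring methylene carbon. N4 also bears C8, a carbon with one hydrogen, and C8 is double-bonded to N2, which bears a methyl group. This step is classed by the bonds that change in it: a carbon-nitrogen bond forms, a carbon-nitrogen bond breaks, a carbon-nitrogen single bond becomes a double bond and a carbon-nitrogen double bond becomes a single bond; the other members are steps that start from one molecule, taken from two public data sets and computed anew, that share this pattern. The sorting looks at the changing bonds and at which of them share an atom, at nothing beyond in the molecule; the members hold up to 9 non-hydrogen atoms.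

The reactant is an amidine with N4 as a member of that three-membered ring. Between N2 and C9 a new bond forms, N2-C9, and the ring bond C9-N4 breaks. In the same step, C8-N4 rises to a double bond and N2-C8 drops to a single bond. At the saddle point, N2, C8, N4 and C9 form a ring of four atoms. What is new in the product is a five-membered ring: N2 now bears its methyl group, C8 and C9, and N4 bears C8 by a double bond and the ring methylene carbon by a single bond.

Gas phase, electronic energies, barriers from the minimum at the reactant end of the path; the geometries come from B3LYP-D3(BJ)/def2-SVP. Between B3LYP/def2-SVP and B3LYP-D3(BJ)/def2-SVP this step's barrier moves by -1.0 kcal/mol: from 48.3 kcal/mol to 47.3 kcal/mol. Over 83 steps of the class, computed alike, that change has a median of 0.0 kcal/mol; its middle eight tenths run from -0.8 kcal/mol to +0.7 kcal/mol: this step lies under the lower end of that span. The class's median move is small, 0.0 kcal/mol, so it is the allowance that counts; what carries over to a next step computed alike is the barrier at B3LYP/def2-SVP plus the class's median, with an allowance of 0.8 kcal/mol, as an estimate of the barrier at B3LYP-D3(BJ)/def2-SVP: in the class itself that held for eight of ten or more of the steps. On this step itself the barrier at B3LYP/def2-SVP lies 1.0 kcal/mol from the one at B3LYP-D3(BJ)/def2-SVP; the median added brings it to 48.3 kcal/mol, 1.0 kcal/mol away: outside the allowance. This step is one of the 83 steps counted.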